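Take the reaction `O=c1o[cH:1][cH:4][c:6](C(F)(F)F)[cH:3]1.C[C:5]#[C:2]C>>C[C:5]1=[C:2](C)[C@@H:1]2OC(=O)[C@H:3]1[C:6](C(F)(F)F)=[CH:4]2` and name for yourself the bonds that have to be made: C3-C5 and C1-C2, two new bonds. As drawn, from left to right, this step is a Diels-Alder reaction of a 2-pyrone with an alkyne. And what has to be broken? As drawn, no pair of labelled atoms comes apart; the bond orders between them are what you rewrite. Look at the pyrone. You have a six-membered ring holding one oxygen, with a carbonyl carbon bound to that oxygen. C1 is the other ring carbon bound to the oxygen, and it bears one hydrogen. C3 is bound to the carbonyl carbon and also bears one hydrogen. Between C1 and C3 stand C4, with a hydrogen, and C6, with the trifluoromethyl group; C6 is the neighbour of C3. What about the alkyne? C2 and C5 are its two triple-bonded carbons, and each bears a methyl group. Now write the pyrone with localised double bonds: C3-C6 and C4-C1 are double, and C6-C4 is single. In the product C3-C6 drops to a single bond, C4-C1 drops to a single bond, and C6-C4 rises to a double bond. C5-C2, triple in the alkyne, is a double bond in the product. Where do you end up? You reach a bicycle with C1 and C3 as bridgeheads, joined by three bridges of two atoms each. Both bridgeheads are drawn as stereocentres. A solvent model enters by single points alone, on the geometries optimised in the gas phase; every barrier here is an electronic energy at B3LYP-D3(BJ)/def2-SVP; the zero of every barrier is the separated molecules. The barrier of this step is 18.6 kcal/mol in the gas phase, 18.9 kcal/mol in a conductor-like polarizable continuum model of toluene: a change of +0.3 kcal/mol. Across the 389 steps counted in this class, this change of medium moves the barrier by +0.7 kcal/mol in the median; +0.3 kcal/mol to +1.2 kcal/mol covers eight of ten steps; this step is one of the counted; it lies at the lower edge of that span. Where a further step of this class comes in, the barrier in the gas phase plus 0.7 kcal/mol serves as the estimate of the one in the conductor-like model of toluene; the margin that goes with the estimate is 0.5 kcal/mol, the span's greatest distance from the median; the margin tells how well the one medium's barrier can stand in for the other's, nothing on the continuum model's accuracy; more than half of the median shift is margin here (0.5 kcal/mol of 0.7 kcal/mol): the direction carries to a further step, the size much less so. With this step's own numbers the rule reads 18.6 kcal/mol plus 0.7 kcal/mol, or 19.3 kcal/mol; in the conductor-like model of toluene the calculation finds 18.9 kcal/mol, so that 0.4 kcal/mol lies between the two, inside the margin; without the 0.7 kcal/mol of the rule the gap is 0.3 kcal/mol, the smaller of the two: here the 0.7 kcal/mol takes the estimate further off.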